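Let us put the step on the board: `c1c(O)c2c(=O)cc(-c3c(cc(c([c:1]3)OC[CH:5]=[CH2:7])O)Cc3c(cccc3)Cl)oc2cc1O>>O1c2c(cc(Cc3c(cccc3)Cl)c([c:1]2[C@@H:5](C1)[CH2:7])-c1cc(c2c(cc(cc2o1)O)O)=O)O`. C1 is the radical carbon of the aryl ring, drawn with no hydrogen and no substituent. One ring neighbour of C1 carries the ether oxygen of the allyl group, and the other carries the fused ring system with the ketone. From that ether oxygen we go to a methylene group, then to C5, then to the terminal C7. C5 and C7 are the two alkene carbons. Further round the aryl ring we find a hydroxyl group and a chlorobenzyl group.

What has to change? C5-C1 forms, and C7-C5 turns into a single bond. On the right, C7 is a methylene radical attached to C5, outside the new ring. In kind, the step is a closure of a five-membered ring by an aryl radical on an allyl group.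

How close do C5 and C1 come at the saddle point, and what does the alkene bond look like there? In the reactant we have C7-C5 measuring 1.32 Å at the reactant end. The transition state shows C5-C1 of length 2.33 Å at the saddle, with C7-C5 measuring 1.34 Å at the saddle point. In the product we read C5-C1 measuring 1.53 Å at the end of the path, with C7-C5 of length 1.48 Å at the product end.

How high is the barrier, and what is the reaction energy? OrbMol v2 (a neural network potential) provided both energies and geometries. Now the energies: gas-phase free energy (298 K, 1 atm, low modes after Grimme) is meant, measured from the path's first minimum. For this ring closure the computation returns a barrier of 2.2 kcal/mol. The step as a whole comes out with a -30.9 kcal/mol reaction energy, from start to end of the path. The path was followed from one initial conformer. The potential was trained to match ωB97M-V in def2-TZVPD.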